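In `C[N:1]=[N+:9]=[N-:2].COC(=O)[C:8](CO)=[CH2:7]>>COC(=O)[C@:8]1(CO)[N:2]=[N:9][N:1](C)[CH2:7]1`, the bonds to be made are N1-C7 and N2-C8, and N1-N9 and C7-C8 each drop to a single bond. As drawn, from left to right, this step is a 1,3-dipolar cycloaddition of an azide to an alkene.

What is the molecule on the azide side? It is methyl azide, a chain of three nitrogens. N1 bears the methyl group, N9 stands in the middle with a formal positive charge, and N2 is the terminal atom with a formal negative charge.

What is the alkene? It is a methyl ester with a terminal double bond. C7 is its methylene end, with two hydrogens, and C8 bears the methyl ester group and a hydroxymethyl group.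

Which atoms pair up? N1, with its methyl group, pairs with the methylene end, and N2, which has no substituent, pairs with the carbon that has two groups.

What stands on the product side? It is one molecule, a ring of five atoms, three nitrogens and two carbons, in the order C8, N2, N9, N1, C7. N2 and N9 share the one double bond of the ring, and neither formal charge remains. C8 now holds four different neighbours and is drawn with one defined configuration.

All energies are electronic energies in the gas phase; one set of geometries, optimised at B3LYP-D3(BJ)/def2-SVP, serves both levels; reaction energies are differences between the separate, relaxed molecules of the two sides.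

For this step the calculation gives a reaction energy of -28.7 kcal/mol at B3LYP-D3(BJ)/def2-SVP and of -21.0 kcal/mol at B3LYP-D3(BJ)/def2-TZVP; that is a shift of +7.7 kcal/mol.

Within the class, over 636 counted steps, the shift has a median of +6.8 kcal/mol, eight of ten from +6.1 kcal/mol to +8.1 kcal/mol; this step is among those counted and lies inside that span.

On a further step of the class, the class's rule gives that step's reaction energy at B3LYP-D3(BJ)/def2-TZVP as the one at B3LYP-D3(BJ)/def2-SVP plus 6.8 kcal/mol, with a margin of 1.3 kcal/mol, that span's farthest reach from its median; such a margin covers the move from one level to the other and says nothing of the error left at the second.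

Worked on this step, -28.7 kcal/mol plus 6.8 kcal/mol makes -21.9 kcal/mol, where B3LYP-D3(BJ)/def2-TZVP gives -21.0 kcal/mol, a gap of 0.9 kcal/mol, inside the margin. B3LYP-D3(BJ)/def2-TZVP puts this step's reaction energy too high: on the same geometries ωB97M-V/def2-TZVP gives -31.3 kcal/mol.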